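The question is how high the barrier of `C1COC([C:1]2=[CH:6][CH2:8]O[CH2:4]2)O1>>C1COC([c:1]2[cH:6][cH:8]o[cH:4]2)O1.[H][H]` lies and what its transition state looks like.

Seeing the structures, the forecaster thought that H4 on C4 and H8 on C8 would leave in one motion from opposite ends of the ring. As drawn, from left to right, this step is a loss of dihydrogen from a five-membered ring (a 1,4-elimination across the ring).

The ring has five members: C1, C6, C8, the ring oxygen and C4. C1 and C6 share the double bond, while C8 and C4 are the saturated carbons. The oxygen stands between those two carbons, and C1 carries the cyclic acetal. Comparing the two sides of the equation, H4-C4 and C8-H8 break and H4-H8 forms. C4-C1 and C6-C8 rise to a double bond, and C1-C6 drops to a single bond.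

The forecaster reasoned that the barrier would come from stretching both carbon-hydrogen bonds while pushing the two hydrogens together across the ring. It reasoned that the hydrogens would have to approach each other on one side of the ring. The forecaster argued that the ring oxygen should slightly weaken the neighbouring carbon-hydrogen bonds and should help the new ring. The forecaster judged that the acetal group on C1 would change little, since it should stand outside the flow of electrons. It expected a barrier somewhat under that of the all-carbon analogue. For the geometry, the forecaster expected H4-C4 and C8-H8 to stretch to the same length. It expected H4-H8 to be already contracted at the summit of the path. The forecaster reasoned that breaking and forming would both stand at the same stage of their change, and it concluded that the transition state would be central.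

The energy of the climb is the next matter. For the energies, the level is ωB97M-V/def2-TZVP//B3LYP-D3(BJ)/def2-SVP in the gas phase and the energies are given in electronic energy, unless something else is named; a barrier is counted from the reactant at its lowest located minimum. The calculation gives a 53.9 kcal/mol barrier in electronic energy above the reactant at its lowest located minimum at ωB97M-V/def2-TZVP//B3LYP-D3(BJ)/def2-SVP in the gas phase. The blind forecast of 45.0 kcal/mol for the barrier in electronic energy above the reactant at its lowest located minimum at ωB97M-V/def2-TZVP//B3LYP-D3(BJ)/def2-SVP in the gas phase lies 8.9 kcal/mol under the calculated value. For the step as a whole there is a reaction energy of 14.3 kcal/mol in electronic energy between the separate, relaxed molecules of the two sides at ωB97M-V/def2-TZVP//B3LYP-D3(BJ)/def2-SVP in the gas phase.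

The geometry comes next, beginning with the two bonds that break. H4 and H8 are bound to the ring by an H4-C4 distance of 1.11 Å at the reactant end of the path and a C8-H8 distance of 1.11 Å. The stretched geometry has an H4-C4 distance of 1.50 Å at the transition state. The forecast of 1.45 Å for H4-C4 is 0.05 Å shorter than the calculated value and counts as a hit. H4-C4 at the transition state, 1.50 Å, and C8-H8, 1.50 Å, are about the same. The new bond between the hydrogens has an H4-H8 distance of 1.07 Å at the transition state. The forecast of 0.96 Å for H4-H8 is 0.11 Å shorter than the calculated value. The departed dihydrogen has an H4-H8 distance of 0.76 Å at the product end of the path.

The electrons of these bonds are the last matter. To follow them, by bond order is meant the Wiberg bond order in the IAO basis, by charge the IAO charge, at B3LYP-D3(BJ)/def2-SVP. Among the bonds to hydrogen the calculation finds an H4-C4 bond order of 0.47 at the transition state, a C8-H8 bond order of 0.47 and an H4-H8 bond order of 0.42. The ring carries a C4-C1 bond order of 1.22, a C6-C8 bond order of 1.24 and a C1-C6 bond order of 1.60. The two departing hydrogens begin with H4 with a charge of 0.13 e at the reactant end of the path and H8 with a charge of 0.12 e. Beside these stand H4 with a charge of 0.00 e at the transition state and H8 with a charge of 0.00 e.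

How far has each change come? H4-C4 has made 50% of its change in bond order, and C8-H8 has made 50% of its change in bond order. H4-H8 has made 42% of its change in bond order. Along the path C8-H8 and H4-C4 change together. The path has a single stage. The optimised structure has a synchronicity of 0.94 at the transition state. The three forming and breaking bonds have made 47% of their change in bond order on average at the transition state. The blind forecast that the transition state would be central holds: the saddle point is central.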